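What can be read off the drawings before any energy is named? The molecule `C=C/C=[N+](/[CH2-])C` is the same in both reactions, and only the alkyne differs: `C=C/[CH:9]=[N+:2](\C)[CH2-:1].COCC[C:5]#[CH:7]>>C=C[C@@H:9]1[N:2](C)[CH2:1][CH:7]=[C:5]1CCOC` and `C=C/[CH:9]=[N+:2](\C)[CH2-:1].c1coc(C[C:5]#[CH:7])n1>>C=C[C@@H:9]1[N:2](C)[CH2:1][CH:7]=[C:5]1Cc1ncco1`. Two bonds form, C9-C5 and C1-C7, and the ring that closes has five atoms. C7 carries hydrogen in both partners. C5 carries a methylene in both, and that methylene bears the varied group: methoxymethyl in `[CH:7]#[C:5]CCOC`, oxazol-2-yl in `[CH:7]#[C:5]Cc1ncco1`. The varied group stands one carbon away from C5. Can a group out there reach the barrier at all? The drawing alone leaves that open.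

The forecaster reasoned that neither group is conjugated with the triple bond. It reasoned that the methoxy group would withdraw only mildly at its distance. It expected the oxazol-2-yl ring to withdraw noticeably and to leave the triple bond more electron-poor, a better match for the ylide. The forecaster expected the oxazol-2-yl member to have the lower barrier. The forecaster judged how wide the gap would be as well.

Energies are given in electronic energy at ωB97M-V/def2-TZVP//B3LYP-D3(BJ)/def2-SVP in the gas phase and a barrier is counted from the separated molecules, unless something else is named. The order of the two barriers: the blind forecast that the oxazol-2-yl member would have the lower barrier holds: the barrier in electronic energy above the separated molecules at ωB97M-V/def2-TZVP//B3LYP-D3(BJ)/def2-SVP in the gas phase for the oxazol-2-yl member, -3.3 kcal/mol, is lower than that for the methoxymethyl member, 1.6 kcal/mol. The blind forecast of 1.2 kcal/mol for the gap by which the oxazol-2-yl member would lie below the other, both barriers taken in electronic energy above the separated molecules at ωB97M-V/def2-TZVP//B3LYP-D3(BJ)/def2-SVP in the gas phase, came out 3.7 kcal/mol too small. The barrier in electronic energy above the separated molecules at ωB97M-V/def2-TZVP//B3LYP-D3(BJ)/def2-SVP in the gas phase of the oxazol-2-yl member lies 4.9 kcal/mol below that of the methoxymethyl member.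

What has to be known next is what each transition state looks like. By bond order is meant the Wiberg bond order in the IAO basis, by charge the IAO charge, at B3LYP-D3(BJ)/def2-SVP. The transition state is early in both members. C9-C5 forms at the carbon that bears the methylene, and C1-C7 forms at the carbon that bears hydrogen. How far has each bond come, and what charge sits on C9, C1 and C5? The two members are about the same in the share of its change in bond order that C9-C5 has made, the share of its change in bond order that C1-C7 has made, the charge on C9, the charge on C1 and the charge on C5, all at the transition state. One reacting atom is still open, C7, at the other end of the triple bond. The charge on C7 at the transition state of the methoxymethyl member, -0.27 e, is more negative than that at the transition state of the oxazol-2-yl member, -0.24 e.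

Where does each reaction end? The reaction energy in electronic energy between the separate, relaxed molecules of the two sides at ωB97M-V/def2-TZVP//B3LYP-D3(BJ)/def2-SVP in the gas phase for the methoxymethyl member, -82.2 kcal/mol, is higher than that for the oxazol-2-yl member, -85.4 kcal/mol. And with the method used for the geometries? The barrier in electronic energy above the separated molecules at B3LYP-D3(BJ)/def2-SVP in the gas phase for the methoxymethyl member, -0.9 kcal/mol, is higher than that for the oxazol-2-yl member, -6.6 kcal/mol.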